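At the reactant end of the path, before any bond has started to change, the whole step is drawn as `C[C@@:5]1(C2CC2)[O:7][O:2][O:3][CH2:8]1>>[O:3]=[CH2:8].C/[C:5](C1CC1)=[O+:7]\[O-:2]`. The step drawn here, read from left to right, is a cycloreversion of a primary ozonide to a carbonyl oxide and a carbonyl compound.

What is the molecule at this end? The reactant `C[C@:5]1(C2CC2)[CH2:8][O:3][O:2][O:7]1` is a single uncharged molecule built on a ring of five atoms: two carbons and three oxygens, with the three oxygens in an unbroken chain. Going round the ring, C5 is joined to O7, O7 to O2, O2 to O3, O3 to C8, and C8 back to C5. Every ring bond is drawn as a single bond.

Which groups sit on the ring atoms? C5 carries a methyl group and a cyclopropyl group, besides its two ring neighbours, O7 and C8. These four neighbours are all different, and C5 is drawn as a stereocentre. The cyclopropyl group is a ring of three carbons of its own. C8 is a methylene end, with two hydrogens and no other group. The three oxygens carry no groups, and O2 stands between the other two.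

Which bonds have to go? Two bonds break: C5-C8 breaks, and O2-O3 breaks. These two bonds lie on opposite stretches of the ring, so the ring falls into two fragments. One fragment holds C8 and O3; the other holds C5, O7 and O2. No new bond forms between atoms that were apart in the reactant.

What does each fragment become? In the first, O3-C8 rises to a double bond, which gives formaldehyde, `C=O`. In the second, C5-O7 rises to a double bond, which gives `C/[C:5](=[O+:7]\[O-:2])C1CC1`. There O7 bears a positive formal charge and O2, now at the end of the chain, a negative one, so this product is uncharged overall.

What happens to the groups? The methyl and cyclopropyl groups stay on C5 and leave with the carbonyl oxide. C5 then has three neighbours and is no longer a stereocentre. C8 leaves with its two hydrogens.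

How far have C5-C8 and O2-O3 come at the saddle point of this step?

Energies are electronic, at B3LYP-D3(BJ)/def2-SVP in the gas phase, counted from the minimum at the reactant end of the path; how far a bond has come means the share made of its change in Wiberg bond order between the path's two ends. 15.4 kcal/mol up to the saddle point, -16.8 kcal/mol from end to end of the path. The saddle point in numbers: C5-C8 1.86 Å (bond order 0.54) and O2-O3 2.06 Å (bond order 0.37). The 32 steps of its class, computed alike, have a median of 54% for how far the two breaking bonds have come at the saddle point, and eight of ten lie between 53% and 58%; here it is 54% on the mean: this step lies at that median. Cut in two at their median reaction energy, -10.1 kcal/mol, these steps part so: the more downhill half has its saddle points at a median of 54%, the other half at 56%: in this class the bonds have come less far at the saddle points of the more downhill steps; this step is of the more downhill half. The 87 classes computed alike, cut in three by their median reaction energies: in the most downhill third (-107.9 kcal/mol to -31.5 kcal/mol) the classes' saddle points lie at a median of 27%, in the middle third at 39%, in the third at the uphill end (-9.5 kcal/mol to +39.7 kcal/mol) at 51%; this step's class, at -10.1 kcal/mol, is of the middle third; for related steps textbooks know this direction, the more downhill the earlier the saddle point, as the Hammond postulate. Of every 100 steps of this step's class 0 have the bond in C5-C8's place further along at the saddle point, 91 the one in O2-O3's place, and in 9 the two are level or no call can be made; in this step O2-O3 is the further along.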